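A: Start with the groups in `FC(F)(F)c1c(sc(n1)Nc1c(Cl)cc(Cl)cc1Cl)C[N:1](Cc1ccncc1)CCC.C([CH2:3][Br:6])=C>>C=C[CH2:3][N@+:1](CCC)(Cc1ccncc1)Cc1sc(Nc2c(Cl)cc(Cl)cc2Cl)nc1C(F)(F)F.[Br-:6]`. In the substrate, N1 carries a propyl group, a pyridylmethyl arm and a thiazolylmethyl arm, and that thiazole ring bears a trifluoromethyl group and an amino link to a trichlorophenyl ring. In the allyl bromide, C3 carries Br6 and a vinyl group.

B: Which bonds change?

A: N1-C3 forms and C3-Br6 breaks. N1 becomes a cationic centre with four carbon substituents, and Br6 leaves as bromide.

A: The step is a displacement of halide from an alkyl halide by a tertiary amine.

B: What should one expect from the structures?

A: The forecaster reasoned that two neutral partners must form an ion pair here. It reasoned that attraction within the pair must pay for the separation of charge. The forecaster pictured a fairly late transition state.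

B: What would help the barrier?

A: The forecaster expected the vinyl group and the good leaving group to help somewhat.

B: And against that?

A: The forecaster thought the two arylmethyl arms would make N1 a weaker nucleophile and keep the forming bond somewhat long. It expected contacts between the partners in the reference state to add to the barrier as well. The forecaster expected C3-Br6 to be clearly stretched and N1-C3 to remain clearly longer than a finished ammonium bond.

B: What are the two distances at the saddle point?

A: The optimised structure has 2.05 Å for N1-C3 and 2.69 Å for C3-Br6 at the transition state. Beside those stand C3-Br6 measuring 1.97 Å at the path's reactant end and N1-C3 measuring 1.53 Å at the path's product end.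

A: For N1-C3, the blind guess of 2.05 Å for N1-C3 at the saddle proved right to the printed digit. The guess of 2.55 Å for C3-Br6 ended up 0.14 Å too short.

B: What else describes those two bonds?

A: Charges and Wiberg bond orders were computed with GFN2-xTB. The computation shows N1-C3 with a bond order of 0.34 at the saddle and C3-Br6 with a bond order of 0.41.

B: Which partner gives up charge?

A: The substrate has given up charge at the saddle point, and the allyl bromide has taken up charge at the transition state.

B: How high does the barrier lie?

A: Both energies and geometries were produced by a neural network potential named OrbMol v2. Gas-phase electronic energy is meant, counted from the complex of the two partners, save where noted. The computation finds a barrier that comes to 36.4 kcal/mol. The blind forecast of 21.0 kcal/mol for the barrier was 15.4 kcal/mol too low. The path was followed from a single starting conformer. The potential was built to copy ωB97M-V/def2-TZVPD.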